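The bonds to be made and changed in `FC(F)(F)[C:6]([CH+][C:7](Cl)=[CH2:8])=[CH2:1]>>FC(F)(F)[C:6]1=C[C+:7](Cl)[CH2:8][CH2:1]1` are C8-C1, C8-C7 and C6-C1.

As drawn, from left to right, this step is a 4 pi electrocyclic ring closure of a pentadienyl cation.

What is the reactant? It is an open chain of five carbons, running from C1 through C6, an unlabelled carbon and C7 to C8. The unlabelled carbon bears one hydrogen and the formal positive charge. On either side of it stands a double bond: C6-C1 on one side, C8-C7 on the other.

What sits at the atoms that react? C1 and C8 are the two methylene ends of the chain, and each bears two hydrogens and nothing else. The substituents stand on the inner carbons: C6 bears the trifluoromethyl group and C7 bears a chlorine atom. Both groups remain on these carbons through the step.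

Which atoms meet, and what becomes of the double bonds? The two methylene ends join: C8-C1 forms, as a new single bond. C8-C7 drops to a single bond. C6-C1 drops to a single bond as well. No atom enters or leaves, and each side carries one formal positive charge.

What is new in the product? The chain has closed to a ring of five carbons, in which C1 and C8 are neighbouring methylene groups. C7 now bears the formal positive charge beside its chlorine atom, and a double bond joins C6 to the unlabelled carbon.

Counted from the reactant at its lowest located minimum: electronic energies, gas phase, geometries from B3LYP-D3(BJ)/def2-SVP throughout.

9.2 kcal/mol at B3LYP/def2-SVP, 8.5 kcal/mol at B3LYP-D3(BJ)/def2-SVP: this step's barrier moves by -0.7 kcal/mol between the two.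

The class's own record, 188 steps computed alike: a median move of -1.3 kcal/mol, eight of ten from -2.4 kcal/mol to -0.2 kcal/mol: this step lies inside that span.

In eight of ten or more of these steps the class's median, added to the barrier at B3LYP/def2-SVP, gave the barrier at B3LYP-D3(BJ)/def2-SVP to within 1.1 kcal/mol: on a next step of the class computed alike allow for that much.

For this step the sum is 7.9 kcal/mol and the barrier at B3LYP-D3(BJ)/def2-SVP 8.5 kcal/mol: 0.6 kcal/mol apart, within the allowance; taken as it is, the barrier at B3LYP/def2-SVP misses that at B3LYP-D3(BJ)/def2-SVP by 0.7 kcal/mol; this step is itself among the 188 steps counted.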